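`C[N:2](C)Cc1ccco1.C[CH2:3][F:6]`

Look first at the groups around the reacting atoms. Nitrogen N2 carries two methyl groups and a methylene group that leads to a furan ring. That ring has five atoms, one of them oxygen. Carbon C3 is a methylene carbon bearing one methyl group and the fluorine F6. Here is the step as drawn: `C[N:2](C)Cc1ccco1.C[CH2:3][F:6]>>C[N+:2](C)(Cc1ccco1)[CH2:3]C.[F-:6]`. Two bonds change: the new bond N2-C3 forms and C3-F6 breaks. You start from two neutral molecules and finish with a cation at nitrogen and a fluoride anion.

The step drawn here, read from left to right, is a Menshutkin reaction (an amine with an alkyl halide).

What barrier should you look for? Take the structures alone, as the forecaster did. The forecaster reasoned that the furan ring would stand too far from N2 to matter. It reasoned that the amine would behave as an ordinary tertiary alkylamine. The forecaster expected backside attack on a primary carbon like C3 to be easy. The forecaster argued that fluoride would be the difficulty, since a short, strong carbon-fluorine bond should be hard to displace with a neutral amine.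

And the end of the step? The forecaster reasoned that turning two neutral molecules into two ions would cost energy. It expected the polar continuum to stabilise both ions, the small fluoride above all. It also expected the new carbon-nitrogen bond to repay only part of the lost carbon-fluorine bond, and it concluded that the step would stay uphill.

So what does the calculation say? First the ground rules: unless something else is named, an energy here is an electronic energy at ωB97M-V/def2-TZVP on geometries from B3LYP-D3(BJ)/ma-def2-SVP (with p functions on hydrogen) in a conductor-like polarizable continuum model of acetonitrile, and a barrier is counted from the separated molecules; the geometries were optimised in that medium too. The calculation gives a 26.5 kcal/mol barrier in electronic energy above the separated molecules at ωB97M-V/def2-TZVP//B3LYP-D3(BJ)/ma-def2-SVP (with p functions on hydrogen) in a conductor-like polarizable continuum model of acetonitrile. On the height of the saddle point, the blind forecast of 42.0 kcal/mol for the barrier in electronic energy above the separated molecules at ωB97M-V/def2-TZVP//B3LYP-D3(BJ)/ma-def2-SVP (with p functions on hydrogen) in a conductor-like polarizable continuum model of acetonitrile came out 15.5 kcal/mol too high.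

From where do you count, though? The separated molecules are one zero; the complex of the two partners at the reactant end of the path is another. That second zero carries a 28.1 kcal/mol barrier in electronic energy above the complex of the two partners at ωB97M-V/def2-TZVP//B3LYP-D3(BJ)/ma-def2-SVP (with p functions on hydrogen) in a conductor-like polarizable continuum model of acetonitrile. How far apart do the two zeros lie? Counted from the complex of the two partners the barrier in electronic energy at B3LYP-D3(BJ)/ma-def2-SVP (with p functions on hydrogen) in a conductor-like polarizable continuum model of acetonitrile is 2.3 kcal/mol higher than counted from the separated molecules. One caution: in a basis of this size each partner borrows the other's basis functions once the two are close, which lowers the complex and the transition state by a few kcal/mol against the separated molecules (basis-set superposition).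

Now leave the structures alone and change the method applied to them. What do you get? Keeping the structures of the saddle point and of the minima on both sides as B3LYP-D3(BJ)/ma-def2-SVP (with p functions on hydrogen) gave them, the barrier in electronic energy above the separated molecules in a conductor-like polarizable continuum model of acetonitrile is 19.3 kcal/mol at B3LYP-D3(BJ)/ma-def2-SVP (with p functions on hydrogen), 22.2 kcal/mol at B3LYP-D3(BJ)/def2-TZVP, 28.6 kcal/mol at M06-2X/def2-TZVP, 26.6 kcal/mol at ωB97X-D/def2-TZVP and 26.5 kcal/mol at ωB97M-V/def2-TZVP.

Next, vary the medium. Going from the gas phase to a conductor-like polarizable continuum model of dichloromethane at B3LYP-D3(BJ)/ma-def2-SVP (with p functions on hydrogen), both on the geometries optimised in a conductor-like polarizable continuum model of acetonitrile, in electronic energy, lowers the barrier, counted from the separated molecules, by 11.7 kcal/mol. Beside that, going from the gas phase to a conductor-like polarizable continuum model of acetonitrile at B3LYP-D3(BJ)/ma-def2-SVP (with p functions on hydrogen), both on the geometries optimised in a conductor-like polarizable continuum model of acetonitrile, in electronic energy, lowers the barrier, counted from the separated molecules, by 13.1 kcal/mol. Likewise, going from the gas phase to a conductor-like polarizable continuum model of water at B3LYP-D3(BJ)/ma-def2-SVP (with p functions on hydrogen), both on the geometries optimised in a conductor-like polarizable continuum model of acetonitrile, in electronic energy, lowers the barrier, counted from the separated molecules, by 13.3 kcal/mol.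

Where does the step lead? The path has a 4.2 kcal/mol reaction energy in electronic energy between the minima at the two ends of the path at ωB97M-V/def2-TZVP//B3LYP-D3(BJ)/ma-def2-SVP (with p functions on hydrogen) in a conductor-like polarizable continuum model of acetonitrile. It also has a -5.3 kcal/mol reaction energy in electronic energy between the minima at the two ends of the path at B3LYP-D3(BJ)/ma-def2-SVP (with p functions on hydrogen) in a conductor-like polarizable continuum model of acetonitrile. The two sides show a 7.7 kcal/mol reaction energy in electronic energy between the separate, relaxed molecules of the two sides at ωB97M-V/def2-TZVP//B3LYP-D3(BJ)/ma-def2-SVP (with p functions on hydrogen) in a conductor-like polarizable continuum model of acetonitrile. The blind forecast of 10.0 kcal/mol for the reaction energy in electronic energy between the separate, relaxed molecules of the two sides at ωB97M-V/def2-TZVP//B3LYP-D3(BJ)/ma-def2-SVP (with p functions on hydrogen) in a conductor-like polarizable continuum model of acetonitrile came out 2.3 kcal/mol too high. The def2-TZVP basis has no diffuse functions, and so puts the fluoride ion too high in energy. B3LYP-D3(BJ)/ma-def2-SVP has them, and is the better guide here: it gives this step an electronic reaction energy of -5.3 kcal/mol between the two ends of the path, which is downhill, not uphill.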